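`C[C:4]1=[C:10](Oc2ccccc2)[CH2:6][CH:11]=[CH:7][CH2:3]1`

What bonds change in this step, and what does its barrier come to in two kinds of calculation, for this step and for a next one of its class?

Two ring methylene carbons react, C3 with H3 and C6 with H6, and each of them bears one further hydrogen. C3 has C4 as a neighbour, and C4 bears a methyl group. C6 has C10 as a neighbour, and C10 bears a phenoxy group through its oxygen. The other neighbours of C3 and C6 are C7 and C11, each bearing one hydrogen and joined to each other by a double bond, and C4 and C10 are also joined by a double bond. The reactant `CC1=C(Oc2ccccc2)CC=CC1` has a six-membered carbon ring.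

As drawn, the step is `C[C:4]1=[C:10](Oc2ccccc2)[CH2:6][CH:11]=[CH:7][CH2:3]1>>C[c:4]1[c:10](Oc2ccccc2)[cH:6][cH:11][cH:7][cH:3]1.[H][H]`. As drawn, from left to right, this step is a loss of dihydrogen from a cyclohexa-1,4-diene to an arene.

C3 and C6 are opposite each other in the ring. H6-C6 and C3-H3 break, H6-H3 forms, and the two hydrogens leave as dihydrogen, `[H][H]`. The product `C[c:4]1[cH:3][cH:7][cH:11][cH:6][c:10]1Oc1ccccc1` holds a new benzene ring, in which C3 and C6 now bear one hydrogen each.

The geometries come from B3LYP-D3(BJ)/def2-SVP; the barriers, electronic energies in the gas phase, count from the reactant at its lowest located minimum. Between B3LYP-D3(BJ)/def2-SVP and B3LYP-D3(BJ)/def2-TZVP this step's barrier moves by +0.6 kcal/mol: from 48.3 kcal/mol to 48.9 kcal/mol. In its class, 100 steps computed alike, the same change comes to +0.4 kcal/mol in the median and to between +0.2 kcal/mol and +0.6 kcal/mol in eight of ten: this step lies at the upper edge of that span. For a next step computed alike expect the barrier at B3LYP-D3(BJ)/def2-TZVP within 0.2 kcal/mol of its barrier at B3LYP-D3(BJ)/def2-SVP plus the class's median: it held in eight of ten or more of these steps. This step's own barriers, 48.3 kcal/mol at B3LYP-D3(BJ)/def2-SVP and 48.9 kcal/mol at B3LYP-D3(BJ)/def2-TZVP, differ by 0.6 kcal/mol; the class's median added gives a sum of 48.7 kcal/mol, 0.2 kcal/mol away: within the allowance. This step is itself among the 100 steps counted.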